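`CC(C)(C)[C:8]#[N+:1][N-:7]C.O=[N+]([O-])[CH:4]=[CH2:5]>>CC(C)(C)[C:8]1=[N:1][N:7](C)[CH2:5][C@H:4]1[N+](=O)[O-]`

`CC(C)(C)[C:8]#[N+:1][N-:7]C.C[CH:4]=[CH2:5]>>CC(C)(C)[C:8]1=[N:1][N:7](C)[CH2:5][C@H:4]1C`

The two reactions shown share their class: either one, taken from left to right as drawn, is a 1,3-dipolar cycloaddition of a nitrile imine to an alkene.

One group separates the two structures: the nitro member has a nitro group on C4 of the alkene, and the methyl member has a methyl group there. On the left-hand side of each reaction stand two molecules. One is the same nitrile imine in both, with C8 bonded to N1 and N1 to N7, a tert-butyl group on C8 and a methyl group on N7; N1 carries a formal plus charge and N7 a formal minus charge. The other is the alkene, with C4 doubly bonded to the methylene end C5. On the right-hand side of each reaction stands one molecule, a ring of five atoms: C8, N1, N7, C5 and C4. The right-hand side has two bonds that the left-hand side has not: C8-C4 forms, and N7-C5 forms. Gone is one bond each from two multiple bonds: C8-N1, drawn triple on the left, is drawn double on the right, and C4-C5 drops to a single bond. The formal charges on N1 and N7 are gone as well. The changed group stands directly on C4, an atom whose bonds change, on both sides: on the alkene carbon at the left, and on the ring carbon bonded to C8 and C5 at the right.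

What is compared throughout is the reaction energy at B3LYP-D3(BJ)/def2-SVP in the gas phase; one definition serves both members: right-hand side less left-hand side, taken between the separate, relaxed molecules of the two sides; neither kind of energy has structures of its own: structures and harmonic frequencies are those of B3LYP-D3(BJ)/def2-SVP; a difference of 1.0 kcal/mol or less is too close to call; above that, the lower reaction energy is the more negative or less positive one; each free energy is that of ideal gases at 1 atm and 298.15 K; two molecules end as one in both reactions: translation and rotation are given up for vibration, a loss of entropy that the free energy counts and the electronic energy does not. In electronic energy the reaction energy of the nitro member is -67.7 kcal/mol and that of the methyl member -63.8 kcal/mol; the difference comes to 3.9 kcal/mol, and the lower value belongs to the nitro member. The nitro member's reaction energy in free energy amounts to -47.3 kcal/mol, the methyl member's to -43.0 kcal/mol; the two differ by 4.3 kcal/mol, with the nitro member the lower. Run the methyl member's reaction forwards and the nitro member's backwards, on paper: the energy of that exchange is the methyl member's reaction energy less the nitro member's. The shifts from electronic energy to free energy are +20.4 kcal/mol (the nitro member) and +20.8 kcal/mol (the methyl member); with its sign, the difference is +3.9 kcal/mol before and +4.3 kcal/mol after the change, 0.4 kcal/mol apart. From 213 reactions of this class 178 pairs were formed and counted: one reaction energy shifts by 19.4 kcal/mol and a pair's difference by 0.4 kcal/mol (median sizes); in eight pairs out of ten the difference changes by 0.8 kcal/mol at most; a lower member is named in electronic energy in 123 pairs; in free energy that member stays lower in 113, gives way in none, and the call is too close in 10; the pairs counted for the class include this pair. Given a further pair from this class, the difference in electronic energy is kept as the estimate in free energy, with 0.8 kcal/mol either way covering eight cases out of ten; in 113 of the 123 ranked pairs the lower member stays the same; single reaction energies are shifted at least twice as much, 19.4 kcal/mol against 0.4 kcal/mol in the median; the counts compare one setting with the other and give no verdict on the harmonic treatment. This pair: a change of 0.4 kcal/mol in the difference, within the 0.8 kcal/mol that covers eight pairs in ten; the ranking is the same both times: the nitro member lies lower in electronic energy and in free energy.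

How often such an estimate holds was counted on some computed cases of the class; for further cases it may hold less often.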